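`C[CH:3]=[N+:2]=[N-:7].NC(=O)[CH:1]=[CH2:9]`

Before any number is quoted for this step, what has to happen to the bonds? Two new bonds are needed: C3-C1 forms and N7-C9 forms. They join `C[CH:3]=[N+:2]=[N-:7]` to `NC(=O)[CH:1]=[CH2:9]`. C3, N2 and N7 stand in a row in one molecule, C1 and C9 are neighbours in the other, so a ring closes, and the result is `C[C@H:3]1[N:2]=[N:7][CH2:9][C@@H:1]1C(N)=O`. In the drawn structures C3-N2 drops to a single bond, and C1-C9 drops to a single bond as well. At the transition state the reacting atoms form a ring of five atoms, with the amide carbonyl group s-trans to the reacting C1-C9 double bond.

How high is the saddle point, then? And which quantity is meant by that question? A sceptic wants the convention fixed before the answer: what follows is electronic energy at ωB97M-V/def2-TZVP on geometries from B3LYP-D3(BJ)/def2-SVP in the gas phase wherever nothing else is named, with each barrier counted from the separated molecules. In that convention the optimised saddle point has a 10.0 kcal/mol barrier in electronic energy above the separated molecules at ωB97M-V/def2-TZVP//B3LYP-D3(BJ)/def2-SVP in the gas phase.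

That figure ignores the vibrations altogether. What does the energy of the vibrational ground states do to it? With it included, the climb comes out as a 12.0 kcal/mol barrier in electronic energy with zero-point energy above the separated molecules at ωB97M-V/def2-TZVP//B3LYP-D3(BJ)/def2-SVP in the gas phase. What does thermal energy do next? As computed, going from electronic energy to enthalpy at B3LYP-D3(BJ)/def2-SVP in the gas phase moves the barrier, counted from the separated molecules, by 0.9 kcal/mol, which counts as about the same.

Which way does the step to free energy go, and by how much? According to the frequencies, going from electronic energy to free energy (harmonic, 1 atm) at B3LYP-D3(BJ)/def2-SVP in the gas phase raises the barrier, counted from the separated molecules, by 14.9 kcal/mol. The result is a 24.9 kcal/mol barrier in free energy (harmonic, 1 atm) above the separated molecules at ωB97M-V/def2-TZVP//B3LYP-D3(BJ)/def2-SVP in the gas phase.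

Is the harmonic picture to be trusted for soft vibrations? The treatment after Grimme places the entropy of each vibration between that of a harmonic oscillator and that of a free rotor, closer to the rotor the softer the vibration is, while zero-point energy and enthalpy stay harmonic. Treated in this way, the same saddle point shows a 25.3 kcal/mol barrier in free energy (low modes after Grimme, 1 atm) above the separated molecules at ωB97M-V/def2-TZVP//B3LYP-D3(BJ)/def2-SVP in the gas phase.

One thing remains to be asked: to which standard state does the free energy refer? For the other standard state the calculation yields a 23.0 kcal/mol barrier in free energy (harmonic, 1 M) above the separated molecules at ωB97M-V/def2-TZVP//B3LYP-D3(BJ)/def2-SVP in the gas phase. The corresponding value with the soft vibrations treated after Grimme is a 23.4 kcal/mol barrier in free energy (low modes after Grimme, 1 M) above the separated molecules at ωB97M-V/def2-TZVP//B3LYP-D3(BJ)/def2-SVP in the gas phase.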